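The forecaster could see the structures, the bonds that change, the level and the medium; it could see no number of the calculation. The step as drawn is `CO[C:1]1=[C:6](c2ncco2)[CH2:4][S:5](=O)(=O)[CH2:7]1>>CO[C:1]([C:6](c1ncco1)=[CH2:4])=[CH2:7].O=[S:5]=O`.

What do the structures show? The reactant is a five-membered ring of C1, C6, C4, S5 and C7. A methoxy group stands on C1, an oxazole ring stands on C6, and two oxygens stand on S5. C1 and C6 share the double bond of the ring. C4-S5 and C7-S5 break, and S5 leaves with its two oxygens. C4-C6 rises to a double bond, C1-C7 rises to a double bond, and C6-C1 drops to a single bond. The step drawn here, read from left to right, is a cheletropic loss of sulfur dioxide from a 3-sulfolene to a diene.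

How high should the barrier be? The forecaster reasoned that the cost would come from stretching two carbon-sulfur bonds at once while the pi system reorganized. It thought the methoxy group and the oxazole ring would stabilize the developing diene and lower the barrier somewhat.

How long should the two carbon-sulfur bonds be at the saddle point? The forecaster expected both to be stretched past their normal length. The forecaster argued that the methoxy group was the stronger donor of the two substituents, and that C7-S5 might be further along than C4-S5.

Where should the transition state stand? The forecaster pictured a stable extruded molecule on the product side and a reaction costing electronic energy. It concluded that the transition state would be central.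

What does the climb come to? Barriers are counted from the minimum at the reactant end of the path; unless something else is named they are given in electronic energy, in the gas phase, at ωB97X-D/def2-SVP//B3LYP-D3(BJ)/def2-SVP. The calculation gives a 29.1 kcal/mol barrier in electronic energy above the minimum at the reactant end of the path at ωB97X-D/def2-SVP//B3LYP-D3(BJ)/def2-SVP in the gas phase; the blind forecast of 30.0 kcal/mol for the barrier in electronic energy above the minimum at the reactant end of the path at ωB97X-D/def2-SVP//B3LYP-D3(BJ)/def2-SVP in the gas phase was 0.9 kcal/mol too high, which counts as a hit. Across the whole path it has a 6.1 kcal/mol reaction energy in electronic energy between the minima at the two ends of the path at ωB97X-D/def2-SVP//B3LYP-D3(BJ)/def2-SVP in the gas phase.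

What shape does the saddle point take? The optimised structure has a single imaginary frequency of 291i cm-1. Take the bond on the side of C6. The path carries C4-S5 at 1.83 Å at the reactant end of the path to C4-S5 at 2.42 Å at the transition state. The forecast of 2.38 Å for C4-S5 was 0.04 Å too short, which counts as a hit. The other breaking bond runs to C7, the carbon joined to the methoxy-bearing C1. Here the path carries C7-S5 at 1.84 Å at the reactant end of the path to C7-S5 at 2.15 Å at the transition state. The forecast of 2.45 Å for C7-S5 was 0.30 Å too long. C7-S5 at the transition state, 2.15 Å, is shorter than C4-S5, 2.42 Å.

Lengths are one view of the saddle point, and electrons are another. Bond orders are Wiberg bond orders in the IAO basis and charges are IAO charges, at B3LYP-D3(BJ)/def2-SVP. The two breaking bonds stand with a bond order of 0.30 for C4-S5 at the transition state and a bond order of 0.44 for C7-S5. The three bonds of the carbon chain carry a bond order of 1.39 for C4-C6, a bond order of 1.25 for C1-C7 and a bond order of 1.31 for C6-C1.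

Where does the charge sit? Along the path one meets S5 with a charge of 1.93 e at the reactant end of the path and then S5 with a charge of 1.52 e at the transition state. The carbon on the side of C6 appears as C4 with a charge of -0.43 e at the reactant end of the path and then C4 with a charge of -0.28 e at the transition state. Its partner appears as C7 with a charge of -0.47 e at the reactant end of the path and then C7 with a charge of -0.42 e at the transition state.

How far has each breaking bond come? C4-S5 stands at 61% of its change in bond order, and C7-S5 stands at 44% of its change in bond order. On average the two breaking bonds stand at 53% of their change in bond order. In the motion across the saddle, of the stretching of the two breaking bonds in the imaginary mode, C4-S5 makes up 55%. The step has a synchronicity of 0.84 at the transition state, and along the path the bonds change in one stage. As for the place of the saddle point on the path, the blind forecast that the transition state would be central holds: this is a central transition state.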